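`C[C@@H:9]1[C:8](c2ccc(Cl)cc2)=[CH:6][CH2:5][S:3]1(=O)=O`

Start with what must break. Two bonds go as drawn: C9-S3 and C5-S3. Both sit on the same atom, S3. Here is the step: `C[C@@H:9]1[C:8](c2ccc(Cl)cc2)=[CH:6][CH2:5][S:3]1(=O)=O>>C/[CH:9]=[C:8](\c1ccc(Cl)cc1)[CH:6]=[CH2:5].O=[S:3]=O`. As drawn, from left to right, this step is a cheletropic loss of sulfur dioxide from a 3-sulfolene to a diene.

I read the reactant now. Its ring has five atoms: S3, C5, C6, C8 and C9. S3 carries two oxygens, each on a double bond. C5 is a methylene between S3 and C6. C6 carries one hydrogen. C8 carries the chlorophenyl group, and C8-C6 is the ring's double bond. C9 carries a methyl group and one hydrogen, and it is the ring's stereocentre. Good, that is settled.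

Now the other side. S3 leaves with both oxygens as `O=S=O`. The four carbons C9, C8, C6 and C5 stay joined in a chain, and that chain is the diene `[CH2:5]=[CH:6]/[C:8](=[CH:9]/C)c1ccc(Cl)cc1`. I check its bonds against the ring. C9-C8 rises to a double bond. C6-C5 rises to a double bond. C8-C6 drops to a single bond. C5 is a terminal methylene in the diene. C9 bears its methyl group and one hydrogen there, and it is an alkene carbon.

That finishes the drawing. I need numbers now, and I fix what they mean. Unless something else is named, an energy here is an electronic energy at B3LYP-D3(BJ)/def2-SVP in the gas phase, and a barrier is counted from the minimum at the reactant end of the path. Bond orders are Wiberg bond orders in the IAO basis.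

My two gauges are C9-S3 and C5-S3. I read them at each point I take. I begin with the two carbons bonded to S3, C9 and C5. At 1% of the stretch of the path in which the bonds change the electronic energy at B3LYP-D3(BJ)/def2-SVP in the gas phase is 7.4 kcal/mol above the minimum at the reactant end of the path, with C9-S3 at 1.88 Å (bond order 0.69), C5-S3 at 1.87 Å (0.71).

Now the top of the path. Where does the transition state lie? The transition state comes at 51% of the stretch of the path in which the bonds change, and judged by how far the bond changes have come, the transition state is central.

What do C9-S3 and C5-S3 look like there? At 51% of the stretch of the path in which the bonds change the electronic energy at B3LYP-D3(BJ)/def2-SVP in the gas phase is 19.7 kcal/mol above the minimum at the reactant end of the path, with C9-S3 at 2.20 Å (bond order 0.40), C5-S3 at 2.39 Å (0.31).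

How high is the climb? The calculation gives a 19.7 kcal/mol barrier in electronic energy above the minimum at the reactant end of the path at B3LYP-D3(BJ)/def2-SVP in the gas phase. Next to that stands a 32.7 kcal/mol barrier in electronic energy above the minimum at the reactant end of the path at ωB97M-V/def2-TZVP//B3LYP-D3(BJ)/def2-SVP in the gas phase.

I go on down the path and keep my eye on S3, C9 and C5. At 98% of the stretch of the path in which the bonds change the electronic energy at B3LYP-D3(BJ)/def2-SVP in the gas phase is 8.3 kcal/mol above the minimum at the reactant end of the path, with C9-S3 at 2.68 Å (bond order 0.09), C5-S3 at 2.97 Å (0.04). The point at 98% of that stretch is not the path's end: its energy stands 6.3 kcal/mol above the minimum at the product end of the path. The step as drawn comes to a reaction energy of 2.0 kcal/mol in electronic energy between the minima at the two ends of the path at B3LYP-D3(BJ)/def2-SVP in the gas phase. On the same geometries the more reliable ωB97M-V/def2-TZVP gives this step a reaction energy of +14.9 kcal/mol.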